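Note to self on this step, starting at the reactant end of the path. Two separate molecules stand there, and the product is drawn on the right: `O=[C:5]=[C:1](F)F.C[Si](C)(C)OC[C:9]#[CH:2]>>C[Si](C)(C)OC[C:9]1=[CH:2][C:5](=O)[C:1]1(F)F`. The step drawn here, read from left to right, is a [2+2] cycloaddition of a ketene with an alkyne to a cyclobutenone.

Reading the left side: C1 carries two fluorine atoms and is double-bonded to C5, and C5 is double-bonded to an oxygen atom. In the second molecule, C9 and C2 share a triple bond. C2 carries a hydrogen atom at the open end of the chain. C9 carries a methylene group, and the oxygen on that methylene bears a trimethylsilyl group. That side chain stays as it is in the drawing.

Reading the right side: the product holds a four-membered ring. Going round it, the atoms are C1, C5, C2 and C9, and C9 closes back onto C1. So two bonds form. C1-C9 forms, joining the fluorine-bearing carbon to the carbon with the side chain. C5-C2 forms, joining the carbon that keeps its oxygen to the carbon that keeps its hydrogen. C1-C5 is drawn double on the left and single on the right. C2-C9 is drawn triple on the left and double on the right.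

Two conventions for these notes. Unless something else is named, an energy here is an electronic energy at B3LYP-D3(BJ)/def2-SVP in the gas phase and a barrier is counted from the complex of the two partners. The bond orders are of Wiberg's kind, in the IAO basis and the charges are IAO charges.

Now the path itself, with the two distances C1-C9 and C5-C2 in view. Once 1% of the stretch of the path in which the bonds change lies behind, the electronic energy at B3LYP-D3(BJ)/def2-SVP in the gas phase has come to 3.9 kcal/mol above the complex of the two partners; C1-C9 measures 2.99 Å (bond order 0.01), C5-C2 measures 2.44 Å (0.10).

Where does the transition state lie? The transition state comes at 18% of the stretch of the path in which the bonds change. The calculation puts the climb to it at a barrier of 6.4 kcal/mol at B3LYP-D3(BJ)/def2-SVP in the gas phase, in electronic energy, above the complex of the two partners. A second calculation on that climb gives a barrier of 9.8 kcal/mol at ωB97M-V/def2-TZVP//B3LYP-D3(BJ)/def2-SVP in the gas phase, in electronic energy, above the complex of the two partners.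

Which of the two new bonds has come further at the transition state? At the transition state, C5-C2 is further along than C1-C9. And how far have the two got on average at that spot? At the transition state the two forming bonds stand, on average, at 20% of their change in bond order; under 40% counts as early and over 60% as late, so it is early; the per cent of the stretch measures something else, the place on the way.

Do C1-C9 and C5-C2 change together or one after the other? Along the path C1-C9 lags behind C5-C2. The path runs in two stages through a single transition state, with no minimum between them. At what place on the way is each of the two half changed? C5-C2 is half changed at 23% of the stretch of the path in which the bonds change, and C1-C9 is half changed at 64% of that stretch.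

One more look at the atoms of the new ring, with C1-C9 and C5-C2 again as the distances to read. Once 98% of the stretch of the path in which the bonds change lies behind, the electronic energy at B3LYP-D3(BJ)/def2-SVP in the gas phase has come to 39.1 kcal/mol below the complex of the two partners; C1-C9 measures 1.68 Å (bond order 0.87), C5-C2 measures 1.48 Å (1.01). At 98% of that stretch the path is not yet at its end: the energy there lies 29.4 kcal/mol above the minimum at the product end of the path. For the whole step, the calculation finds a -68.5 kcal/mol reaction energy at B3LYP-D3(BJ)/def2-SVP in the gas phase, in electronic energy, between the minima at the two ends of the path.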